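`O=[S:3]1(=O)[CH2:1][CH:8]=[CH:4][C@H:2]1OC(F)(F)F>>O=[S:3]=O.FC(F)(F)O/[CH:2]=[CH:4]/[CH:8]=[CH2:1]`

`O=[S:3]1(=O)[CH2:1][CH:8]=[CH:4][C@H:2]1c1ccc(Br)cc1>>O=[S:3]=O.Brc1ccc(/[CH:2]=[CH:4]/[CH:8]=[CH2:1])cc1`

Read from left to right, both reactions drawn here are of one class: each is a cheletropic loss of sulfur dioxide from a 3-sulfolene to a diene.

Same in both: a ring of five atoms, one sulfur with two oxygens on it and four carbons. Going round from the sulfur: S3, then C1, a methylene, then C8 and C4, joined by the ring's double bond, then C2, which closes back onto S3. C1-S3 and C2-S3 break, and no bond is drawn as forming. In the carbon chain, C1-C8 rises to a double bond, C4-C2 rises to a double bond, and C8-C4 drops to a single bond.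

The one change is the group on C2, next to its single hydrogen. In the trifluoromethoxy member an oxygen is bonded to C2, and that oxygen carries a carbon with three fluorines. In the 4-bromophenyl member a phenyl ring is bonded to C2 through one ring carbon, with bromine on the ring carbon opposite. Either group therefore sits directly on a reacting atom, one that gives up its bond to S3.

Each reaction gives two molecules. One is sulfur dioxide, made of S3 and its two oxygens. The other is an open-chain diene running C1, C8, C4, C2, with a methylene end at C1, the group at C2, and the C4-C2 double bond drawn trans.

One set of geometries, from B3LYP-D3(BJ)/def2-SVP, serves both kinds of energy, and the harmonic frequencies come from there too; either member's barrier starts from the reactant at its lowest located minimum; a gap is called only where it is larger than 1.0 kcal/mol; the level and the medium stay the same throughout: B3LYP-D3(BJ)/def2-SVP, in the gas phase; a free energy here means 298.15 K and an ideal gas at 1 atm for every molecule.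

For the trifluoromethoxy member the barrier in electronic energy is 16.1 kcal/mol, for the 4-bromophenyl member it is 15.7 kcal/mol: the two lie 0.4 kcal/mol apart, too close to call.

The trifluoromethoxy member comes to a barrier of 14.3 kcal/mol in free energy, the 4-bromophenyl member to one of 12.9 kcal/mol, a gap of 1.4 kcal/mol with the 4-bromophenyl member as the lower.

Going from electronic energy to free energy, the barrier of the trifluoromethoxy member moves by -1.8 kcal/mol, that of the 4-bromophenyl member by -2.8 kcal/mol; taken as the 4-bromophenyl member's barrier less the trifluoromethoxy member's, the gap is -0.4 kcal/mol in electronic energy and -1.4 kcal/mol in free energy, a move of 1.0 kcal/mol.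

Across 397 counted pairs of 293 reactions in this class, barriers move by 2.5 kcal/mol in the median, gaps by 0.4 kcal/mol, each taken without its sign; in eight of ten pairs the gap moves by 1.2 kcal/mol at most; 225 of the pairs have a gap that is called in electronic energy: in free energy the order is kept in 179 of these, turned round in none and too close to call in 46; this pair is one of those counted.

Should a further pair of this class come up, the gap in free energy is estimated as the gap in electronic energy, plus or minus 1.2 kcal/mol in eight cases of ten; the barriers themselves move at least twice as far: 2.5 kcal/mol in the median against 0.4 kcal/mol; how true the harmonic treatment is lies outside these numbers.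

Worked on this pair: a move of 1.0 kcal/mol, within the allowance of 1.2 kcal/mol; and an order that cannot be called in electronic energy is called in free energy: the lower barrier is the 4-bromophenyl member's.

How often such an estimate holds was counted on some computed cases of the class; for further cases it may hold less often.

Outside that comparison, on the same geometries, the more reliable ωB97M-V/def2-TZVP gives electronic barriers of 30.3 kcal/mol for the trifluoromethoxy member and 29.4 kcal/mol for the 4-bromophenyl member.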